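Look at the groups in the drawing `C=C[C:1](C(=O)OC)=[N+:6]=[N-:4].c1cc(C[C:7]#[CH:2])co1>>C=C[C@:1]1(C(=O)OC)[N:6]=[N:4][C:7](Cc2ccoc2)=[CH:2]1`: C1 carries a vinyl group and a methyl ester, and N6 joins it to the end nitrogen N4. On the alkyne, C2 carries a hydrogen and C7 carries a methylene that leads to a furan ring.

The step drawn here, read from left to right, is a 1,3-dipolar cycloaddition of a diazo compound to an alkyne.

New bonds form at C1-C2 and N4-C7, C1-N6 drops to a single bond, and C2-C7 drops from a triple to a double bond. The product ring has five atoms, and the vinyl group and the ester stay on one carbon of it.

The forecaster reasoned that conjugation with the ester and the vinyl group should steady the diazo unit and cost it some reactivity. The forecaster judged the alkyne to be unactivated, with only weak inductive donation from its methylene. It expected the open terminal end of the alkyne to help. The forecaster expected a barrier a bit above that of a simple diazoester with an alkyne because the vinyl group would add stabilisation to the reactant.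

For the overall energy, the forecaster reasoned that two pi bonds becoming two sigma bonds should release a lot of energy. The forecaster thought that the product would give up the conjugation of the vinyl and ester groups with the dipole and take on a quaternary carbon in its ring. The forecaster concluded that the step should still release energy overall.

Now to the numbers. For everything below, the level is ωB97M-V/def2-TZVP//B3LYP-D3(BJ)/def2-SVP in the gas phase, the energies are given in electronic energy and a barrier is counted from the separated molecules, unless something else is named. The calculation gives a 19.5 kcal/mol barrier in electronic energy above the separated molecules at ωB97M-V/def2-TZVP//B3LYP-D3(BJ)/def2-SVP in the gas phase. The blind forecast of 18.5 kcal/mol for the barrier in electronic energy above the separated molecules at ωB97M-V/def2-TZVP//B3LYP-D3(BJ)/def2-SVP in the gas phase was 1.0 kcal/mol too low, which counts as a hit.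

That count starts from two molecules far apart, and a chemist may ask what happens when it starts from the pair already sitting side by side. Moving the zero to that pair, the same saddle point carries a 26.2 kcal/mol barrier in electronic energy above the complex of the two partners at ωB97M-V/def2-TZVP//B3LYP-D3(BJ)/def2-SVP in the gas phase. The same comparison can be made with the method that located the structures. Counted from the complex of the two partners the barrier in electronic energy at B3LYP-D3(BJ)/def2-SVP in the gas phase is 9.4 kcal/mol higher than counted from the separated molecules. The depth of the complex is no sharp number here: in a double-zeta basis close partners borrow each other's basis functions, and that lowers both the complex and the transition state by a few kcal/mol against the separated molecules.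

Next, the structures stay put and the method changes. With the saddle point and the minima on both sides kept as optimised at B3LYP-D3(BJ)/def2-SVP, the barrier in electronic energy above the separated molecules in the gas phase comes to 15.1 kcal/mol at B3LYP-D3(BJ)/def2-SVP, 22.7 kcal/mol at B3LYP/6-31G(d), 20.0 kcal/mol at M06-2X/6-311+G(d,p), 22.6 kcal/mol at ωB97X-D/def2-TZVP and 19.5 kcal/mol at ωB97M-V/def2-TZVP. Each shift can be read on its own. Set against B3LYP-D3(BJ)/def2-SVP, B3LYP/6-31G(d)//B3LYP-D3(BJ)/def2-SVP raises the barrier, counted from the separated molecules, by 7.6 kcal/mol; both barriers are in electronic energy in the gas phase. Next in the row, set against B3LYP-D3(BJ)/def2-SVP, M06-2X/6-311+G(d,p)//B3LYP-D3(BJ)/def2-SVP raises the barrier, counted from the separated molecules, by 4.9 kcal/mol; both barriers are in electronic energy in the gas phase. For the last of the three, set against B3LYP-D3(BJ)/def2-SVP, ωB97X-D/def2-TZVP//B3LYP-D3(BJ)/def2-SVP raises the barrier, counted from the separated molecules, by 7.5 kcal/mol; both barriers are in electronic energy in the gas phase.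

That leaves the place where the step ends up. The path has a reaction energy that comes to -36.6 kcal/mol in electronic energy between the minima at the two ends of the path at ωB97M-V/def2-TZVP//B3LYP-D3(BJ)/def2-SVP in the gas phase. The structures' own method gives a reaction energy that comes to -30.6 kcal/mol in electronic energy between the minima at the two ends of the path at B3LYP-D3(BJ)/def2-SVP in the gas phase. The step has a reaction energy that comes to -45.0 kcal/mol in electronic energy between the separate, relaxed molecules of the two sides at ωB97M-V/def2-TZVP//B3LYP-D3(BJ)/def2-SVP in the gas phase. The blind forecast of -34.0 kcal/mol for the reaction energy in electronic energy between the separate, relaxed molecules of the two sides at ωB97M-V/def2-TZVP//B3LYP-D3(BJ)/def2-SVP in the gas phase was 11.0 kcal/mol too high.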